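`COc1ccccc1[CH2:7][c:5]1[n:8][o:3][c:9](=O)[o:1]1`

A methylene group, C7, sits on the ring carbon C5 of the reactant and joins that ring to a benzene ring, which carries a methoxy group on the carbon next to the point of attachment. The reaction as drawn is `COc1ccccc1[CH2:7][c:5]1[n:8][o:3][c:9](=O)[o:1]1>>COc1ccccc1[CH2:7][N:8]=[C:5]=[O:1].O=[C:9]=[O:3]`. As drawn, from left to right, this step is a loss of carbon dioxide from a dioxazolone to an isocyanate (the Lossen type).

The heterocycle of `COc1ccccc1[CH2:7][c:5]1[n:8][o:3][c:9](=O)[o:1]1` is a five-membered ring. Read round from C5, its atoms are N8, O3, C9 and O1, and O1 closes the ring back onto C5. C5 has three neighbours: the methylene carbon C7 and the ring atoms N8 and O1. N8 carries no substituent and has the ring oxygen O3 as its neighbour on the far side from C5. C9 stands between the two ring oxygens O3 and O1 and also bears an unlabelled carbonyl oxygen outside the ring. C7 bears two hydrogens and the benzene ring, and these bonds stay as drawn, as do the methoxy group and the benzene ring.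

Three bonds break. C7-C5 breaks, which separates the methylene carbon from the ring carbon. N8-O3 breaks, and C9-O1 breaks as well; these two cuts divide the ring into a fragment of C5, N8 and O1 and a fragment of C9, O3 and the carbonyl oxygen. One bond forms: C7-N8 is the new bond, and it places the methylene carbon on the nitrogen. C5-O1 rises to a double bond, and O3-C9 rises to a double bond. The products are `COc1ccccc1[CH2:7][N:8]=[C:5]=[O:1]`, an open chain in which N8 bears C7 and C5 bears N8 and O1 as its two neighbours, and `O=[C:9]=[O:3]`, in which C9 bears O3 and the carbonyl oxygen.

Counted from the reactant at its lowest located minimum; in this class one molecule passes through the saddle point; all at B3LYP-D3(BJ)/def2-SVP in the gas phase, the geometries and harmonic frequencies too. Added here is the change in zero-point energy, the energy that a molecule's vibrations keep even at absolute zero. 38.3 kcal/mol in electronic energy, 35.1 kcal/mol with zero-point energy: a correction of -3.2 kcal/mol. 233 reactions counted for the class: a median correction of -3.2 kcal/mol, four in five between -3.3 kcal/mol and -3.0 kcal/mol. Taking 3.2 kcal/mol off the electronic barrier of each of these reactions gave the one with zero-point energy to within 0.2 kcal/mol in at least four cases in five: the margin to keep. Here: 35.1 kcal/mol with the median correction, 35.1 kcal/mol by the calculation: 0.0 kcal/mol apart, inside the margin.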